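Exam question: follow the step `C[C@H:6](c1ncco1)[OH:3].COC[CH:4]=[O:7]>>C[C:6](c1ncco1)=[O:3].COC[CH2:4][OH:7]` from the reactant end to the product end, and state where its transition state lies, how high its barrier is and how its bonds change.

Two bonds have to be made, H6-C4 and H3-O7, and two have to be broken, H6-C6 and O3-H3. H6 therefore moves from C6 to C4, and H3 moves from O3 to O7. In the same step, C6-O3 rises to a double bond and C4-O7 drops to a single bond. The alcohol on the left holds a five-membered ring with one nitrogen and one oxygen in it. C6 also bears a methyl group. The carbonyl compound on the left has a methoxymethyl group on C4. The step drawn here, read from left to right, is an uncatalysed transfer of two hydrogens from an alcohol to a carbonyl group.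

The setting, unless another is named: electronic energy, B3LYP-D3(BJ)/def2-SVP, the gas phase, with a barrier measured from the complex of the two partners. Charges are IAO charges and bond orders are Wiberg bond orders in the IAO basis.

Take H6 between C6 and C4, and H3 between O3 and O7. In the calculation, at 25% of the stretch of the path in which the bonds change, the electronic energy at B3LYP-D3(BJ)/def2-SVP in the gas phase is 15.4 kcal/mol above the complex of the two partners, with H6-C4 at 1.65 Å (bond order 0.12), H3-O7 at 1.57 Å (0.13), H6-C6 at 1.12 Å (0.78), O3-H3 at 0.99 Å (0.74).

Where does the transition state lie on that stretch? 50% of the stretch of the path in which the bonds change lies before the transition state. How high is the barrier? The computed profile has a barrier of 25.7 kcal/mol at B3LYP-D3(BJ)/def2-SVP in the gas phase, in electronic energy, above the complex of the two partners. Beside it stands a barrier of 32.0 kcal/mol at ωB97M-V/def2-TZVP//B3LYP-D3(BJ)/def2-SVP in the gas phase, in electronic energy, above the complex of the two partners.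

How far have the bonds come at the transition state? Early or late is judged here by the bond orders: on average the four forming and breaking bonds have come 47% of their way at the transition state (early under 40%, late over 60%), which makes it central; the place on the way, in per cent of the stretch, is a second measure. Do H6-C6 and O3-H3, the two bonds that break, change one after the other or as a pair? Along the path H6-C6 and O3-H3 change together. And how do H6-C6 and H6-C4, the two bonds at H6, stand at the transition state? At the transition state, H6-C6 and H6-C4 are about equally far along. And H3-O7 and O3-H3, the two bonds at H3? H3-O7 and O3-H3 are about equally far along at the transition state. At which place on the stretch is each bond at H6 half changed? H6-C4 is half changed at 49% of the stretch of the path in which the bonds change, and H6-C6 is half changed at 49% of that stretch. And the bonds at H3? H3-O7 is half changed at 52% of that stretch, and O3-H3 is half changed at 52% of that stretch. The path has a single stage.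

Then look again at H6-C4 and H3-O7, the two new bonds. At 96% of the stretch of the path in which the bonds change, the electronic energy at B3LYP-D3(BJ)/def2-SVP in the gas phase is 2.4 kcal/mol above the complex of the two partners, with H6-C4 at 1.10 Å (bond order 0.90), H3-O7 at 0.98 Å (0.77), H6-C6 at 2.00 Å (0.03), O3-H3 at 1.64 Å (0.11). At 96% of that stretch the path is not yet at its end: the energy there lies 9.3 kcal/mol above the minimum at the product end of the path. For the step as drawn, the calculation gives a -6.9 kcal/mol reaction energy at B3LYP-D3(BJ)/def2-SVP in the gas phase, in electronic energy, between the minima at the two ends of the path.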